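Let us begin with what is drawn. The diene `Cl/[CH:2]=[CH:4]\[CH:1]=[CH2:7]` carries a chlorine on C2, at one end of its four-carbon chain, and its other end, C7, is a plain methylene. The partner `O=C1CC[CH:3]=[C:9]1Br` is a five-membered ring with a carbonyl group next to C9, and C9 also bears the bromine. C3, the other alkene carbon, has only a hydrogen and its ring neighbour.

Two bonds form, C7-C3 and C2-C9. C7-C1, C4-C2 and C3-C9 each drop to a single bond, and C1-C4 rises to a double bond. The reacting atoms make a ring of six atoms at the saddle point, and its shape is endo.

What would we say before any number? The forecaster reasoned that the carbonyl group draws electron density out of the alkene and should ease the climb. It also thought that the bromine on C9 and the chlorine on C2 would make the junction of these two carbons costly. The forecaster judged that chlorine leaves the diene only moderately suited to its partner. For the reaction energy it expected a clear release from trading two pi bonds for two sigma bonds. The forecaster argued that the fused product with its halogen-bearing quaternary carbon and the lost conjugation to the carbonyl would take something back.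

Now we need a convention for our energies: the level is ωB97M-V/def2-TZVP//B3LYP-D3(BJ)/def2-SVP in the gas phase and the energies are given in electronic energy, unless something else is named; a barrier is counted from the separated molecules. For this saddle point we write on the board a barrier in electronic energy above the separated molecules at ωB97M-V/def2-TZVP//B3LYP-D3(BJ)/def2-SVP in the gas phase that comes to 29.4 kcal/mol. The blind forecast of 21.0 kcal/mol for the barrier in electronic energy above the separated molecules at ωB97M-V/def2-TZVP//B3LYP-D3(BJ)/def2-SVP in the gas phase lies 8.4 kcal/mol under the calculated value. Across the whole step the calculation gives a reaction energy in electronic energy between the separate, relaxed molecules of the two sides at ωB97M-V/def2-TZVP//B3LYP-D3(BJ)/def2-SVP in the gas phase that comes to -41.3 kcal/mol. On that side of the ledger, the blind forecast of -33.0 kcal/mol for the reaction energy in electronic energy between the separate, relaxed molecules of the two sides at ωB97M-V/def2-TZVP//B3LYP-D3(BJ)/def2-SVP in the gas phase lies 8.3 kcal/mol over the calculated value.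

The same saddle point carries other numbers too: with the saddle point and the minima on both sides kept as optimised at B3LYP-D3(BJ)/def2-SVP, the barrier in electronic energy above the separated molecules in the gas phase comes to 19.4 kcal/mol at B3LYP-D3(BJ)/def2-SVP, 33.2 kcal/mol at B3LYP/6-31G(d), 20.7 kcal/mol at B3LYP-D3(BJ)/6-31G(d), 27.9 kcal/mol at M06-2X/def2-TZVP and 29.4 kcal/mol at ωB97M-V/def2-TZVP. We take the shifts one at a time. To start, going from B3LYP-D3(BJ)/def2-SVP to B3LYP/6-31G(d)//B3LYP-D3(BJ)/def2-SVP, in electronic energy in the gas phase, raises the barrier, counted from the separated molecules, by 13.9 kcal/mol. Next on the board, going from B3LYP-D3(BJ)/def2-SVP to B3LYP-D3(BJ)/6-31G(d)//B3LYP-D3(BJ)/def2-SVP, in electronic energy in the gas phase, raises the barrier, counted from the separated molecules, by 1.3 kcal/mol. And finally, going from B3LYP-D3(BJ)/def2-SVP to M06-2X/def2-TZVP//B3LYP-D3(BJ)/def2-SVP, in electronic energy in the gas phase, raises the barrier, counted from the separated molecules, by 8.5 kcal/mol.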